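`Cl[C:6]#[N+:8][N-:1]c1ccccc1.C[C:4]#[C:3]C=O`

Notes to self, reading the drawing at the reacting atoms: chlorine sits on C6, a phenyl ring on N1, a methyl group on C4 and an aldehyde group on C3, in `Cl[C:6]#[N+:8][N-:1]c1ccccc1.C[C:4]#[C:3]C=O>>C[c:4]1[n:1](-c2ccccc2)[n:8][c:6](Cl)[c:3]1C=O`.

As drawn, from left to right, this step is a 1,3-dipolar cycloaddition of a nitrile imine to an alkyne.

The left partner is a short chain: chlorine on C6, C6 triple-bonded to N8, N8 singly bonded to N1, and N1 carrying the phenyl ring. N8 has the formal plus charge and N1 the formal minus charge. The right partner is a small alkyne: the methyl carbon on C4, C4 triple-bonded to C3, and C3 carrying the aldehyde carbon with its oxygen. The product side is one molecule, a pyrazole, with a five-membered ring of two adjacent nitrogens and three carbons. Two bonds form. C6-C3 is new and joins the chlorine-bearing carbon to the aldehyde-bearing carbon. N1-C4 is new as well and joins the phenyl-bearing nitrogen to the methyl-bearing carbon. Going round the ring as drawn, the order is N1, N8, C6, C3, C4, and C4 closes back onto N1. With alternating bonds written into that ring, C6-N8 drops to a double bond and C3-C4 drops to a double bond. No bond between labelled atoms is broken outright. The product carries no formal charges: N1 now has three bonds, to the phenyl ring, N8 and C4, and N8 has no group of its own.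

The comparison is of electronic energies in the gas phase; reaction energies are differences between the separate, relaxed molecules of the two sides; the geometries come from B3LYP-D3(BJ)/def2-SVP and stay the same at both levels. The reaction energy of this step is -116.4 kcal/mol at M06-2X/def2-TZVP, -121.0 kcal/mol at ωB97M-V/def2-TZVP; the shift is -4.6 kcal/mol. Within the class, over 384 counted steps, the shift has its median at -4.0 kcal/mol; -5.1 kcal/mol to -3.1 kcal/mol holds eight of ten; among those counted, this step lies inside that span. For a further step of this class, take 4.0 kcal/mol off the value at M06-2X/def2-TZVP, and the result estimates that step's reaction energy at ωB97M-V/def2-TZVP, usually to within 1.1 kcal/mol, as far as that span reaches from the median; that margin is on the change of level alone. On this step: -116.4 kcal/mol less 4.0 kcal/mol gives -120.4 kcal/mol, where ωB97M-V/def2-TZVP gives -121.0 kcal/mol; the two values lie 0.6 kcal/mol apart, inside the margin.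

How often such an estimate holds was counted on some computed cases of the class; for further cases it may hold less often.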